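`[CuH:1]<-1<-2(<-[CH2:3]=[CH:2]1C[C@@H](Nc1cc(ccc1C)C)C1CCCCC1)<-[P](C)(C)CCC[P:4]2(C)C`

We start at Cu1, which holds H1 and, side-on, the alkene C2-C3, alongside two phosphorus atoms, one of them P4: `[CuH:1]<-1<-2(<-[CH2:3]=[CH:2]1C[C@@H](Nc1cc(ccc1C)C)C1CCCCC1)<-[P](C)(C)CCC[P:4]2(C)C>>[Cu:1]<-1(<-[P:4](CCC[P]1(C)C)(C)C)[C@@H:2]([CH3:3])C[C@H](C1CCCCC1)Nc1cc(C)ccc1C`. The ligands on Cu1 at the start include bis(dimethylphosphino)propane. OrbMol v2 (a neural network potential) supplied the structures and energies; OrbMol v2 aims to copy ωB97M-V/def2-TZVPD, and a small network trained at that level on like steps corrected energies and geometries alike. On C2 hangs a chain that ends in a carbon bearing a cyclohexyl ring and an amine nitrogen, and that nitrogen carries a dimethylphenyl ring. This amine carbon is a stereocentre, and the drawing gives C2 a defined configuration in the end structure too. There Cu1 sits on C2, C3 has become a methyl group, and both phosphorus atoms stay on the metal. What happens here is the shift of a hydride from copper to the end carbon of a bound alkene. By the drawing, C3-H1 forms while Cu1-H1 and Cu1-C3 break.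

The drawing leaves us some questions. Which way round do copper and hydrogen add across the alkene? The direction of addition was fixed by the drawing and not chosen by the calculation, and the direction that puts Cu1 on C3 is not told here. Does the hydride have another target in this molecule? Whether the hydride would take another group of the molecule first was not examined. What comes before and after this step in the cycle? Just this one step of the cycle was computed. And what spin state do we work in? All three points were calculated with paired spins, as a singlet.

Now we read the shape. To whom does H1 belong at the transition state, copper or C3? Cu1-H1 is 1.60 Å in the reactant form and 1.62 Å in the transition state. At the transition state C3-H1 is 1.66 Å, in the product form 1.09 Å. Does Cu1 let go of C3 on the way up? Cu1-C3 measures 2.10 Å at the saddle point, against 2.16 Å in the reactant form and 2.95 Å in the product form. What happens to the alkene bond along the way? C2-C3 moves from 1.36 Å in the reactant form to 1.42 Å at the saddle point and to 1.53 Å in the product form. What holds the metal to the chain at the end? Cu1-C2 is 2.01 Å in the product form. And does the phosphorus stay on? Cu1-P4 moves from 2.25 Å in the transition state to 2.27 Å in the product form.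

Last, we turn to the energies. The zero is the first minimum, with gas-phase electronic energy. The shift costs us a climb of 8.9 kcal/mol to the saddle point. One initial conformer underlies the barrier. The step ends 17.4 kcal/mol below its start. Zero-point energy is not part of the electronic energies, while a hydrogen moves in this step.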